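In `O=[C:4]=[CH2:8].C[Si](C)(C)[C:3]#[CH:2]>>C[Si](C)(C)[C:3]1=[CH:2][CH2:8][C:4]1=O`, a trimethylsilyl group stands on C3 of the alkyne and a hydrogen on C2, while C4 of the ketene bears an oxygen and C8 bears two hydrogens. The step drawn here, read from left to right, is a [2+2] cycloaddition of a ketene with an alkyne to a cyclobutenone. The left side holds two molecules. The ketene `[CH2:8]=[C:4]=O` is a chain of two carbons and an oxygen, with a double bond between C8 and C4 and a second double bond from C4 to the oxygen. The alkyne `[CH:2]#[C:3][Si](C)(C)C` has a triple bond between C3 and C2. The right side holds one molecule, the cyclobutenone `C[Si](C)(C)[C:3]1=[CH:2][CH2:8][C:4]1=O`, whose four-membered ring contains C2, C3, C4 and C8. C8-C2 forms, joining the methylene end of the ketene to the alkyne carbon that bears hydrogen. C4-C3 forms, joining the carbonyl carbon to the carbon that bears silicon. C8-C4 drops to a single bond. C3-C2, a triple bond in the alkyne, is a double bond in the ring.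

Each reaction energy is taken between the separate, relaxed molecules of the two sides; one set of geometries, optimised at B3LYP-D3(BJ)/def2-SVP, serves both levels; electronic energies in the gas phase are used throughout. This step's reaction energy is -30.9 kcal/mol at B3LYP/def2-SVP and -35.7 kcal/mol at B3LYP-D3(BJ)/def2-SVP; the shift is -4.8 kcal/mol. Among the 76 steps counted for this class, the shift has its median at -5.5 kcal/mol; -7.5 kcal/mol to -4.1 kcal/mol holds eight of ten; this step is among those counted and lies inside that span. Given a further step of the class, its reaction energy at B3LYP/def2-SVP less 5.5 kcal/mol stands for the one at B3LYP-D3(BJ)/def2-SVP, usually to within 2.0 kcal/mol, as far as that span reaches from the median; what the margin covers is the shift's spread among the counted steps, not the error of either level. Worked on this step, -30.9 kcal/mol less 5.5 kcal/mol makes -36.4 kcal/mol; at B3LYP-D3(BJ)/def2-SVP the calculation gives -35.7 kcal/mol, 0.7 kcal/mol away, inside the margin.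

How often such an estimate holds was counted on some computed cases of the class; for further cases it may hold less often.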